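Notes to self on the rearrangement of `[CH2:7]=[CH:8][O:2][CH2:9][C:3]#[C:1]C(=O)OC(C)(C)C` to `C=C=C(CC=O)C(=O)OC(C)(C)C`, forecast against calculation.

On seeing the structures, the forecaster thought of a single pericyclic shift around the ring of six reacting atoms C1, C3, C9, O2, C8 and C7. What the drawings require is plain enough. C7-C1 forms. O2-C9 breaks. C8-O2 rises to a double bond and C9-C3 rises to a double bond. C7-C8 drops to a single bond. The triple bond C3-C1 is drawn as a double bond in the product, so the carbon chain ends as an allene with the ester group on C1, and the former vinyl ether end becomes an aldehyde.

For the barrier, the forecaster reasoned from two opposing effects. It reasoned that oxygen donation would make C7 the nucleophilic end, and, mistakenly, that the ester group would make C1 the electrophilic partner; an ester on C1 makes the far alkyne carbon, C3, the electrophilic one. That supposed pairing was expected to bring the barrier down. Against this, the forecaster argued that the linear alkyne and the cumulated carbon should cost something in the cyclic arrangement. The forecaster concluded that the two effects would roughly cancel, which should leave a barrier close to that of a plain allyl vinyl ether shift.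

For the geometry, the forecaster pictured both partial bonds as long. It reasoned that the carbon-oxygen bond would be the weaker and the more polarized one. The forecaster judged that the arrangement would be neither reactant-like nor product-like, so the expected position on the path was central.

Now the calculation, geometry to begin with. The path runs in one stage, and along the path C7-C1 and O2-C9 change together. For the new carbon-carbon bond the optimised saddle point has a C7-C1 distance of 2.09 Å at the transition state, on the way to a C7-C1 distance of 1.52 Å at the product end of the path. The blind forecast of 2.22 Å for C7-C1 at the transition state is 0.13 Å longer than the calculated value and counts as a hit. The ether bond starts with an O2-C9 distance of 1.42 Å at the reactant end of the path and the saddle point shows an O2-C9 distance of 1.67 Å at the transition state. On that length, the forecast of 1.95 Å for O2-C9 is 0.28 Å longer than the calculated value.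

Next question: how far has the bonding come at the saddle point? A convention is needed here: the bond orders are of Wiberg's kind, in the IAO basis and the charges are IAO charges, at B3LYP-D3(BJ)/def2-SVP. The saddle point shows a C7-C1 bond order of 0.40 at the transition state and an O2-C9 bond order of 0.63. By these bond orders, the guess that the carbon-oxygen bond would be the weaker partial bond does not hold. Around the rest of the ring I note a C8-O2 bond order of 1.31, a C9-C3 bond order of 1.30 and a C7-C8 bond order of 1.49. The former triple bond has a C3-C1 bond order of 2.26. In terms of progress, C7-C1 stands at 40% of its change in bond order, and O2-C9 stands at 33% of its change in bond order. On average the two forming and breaking bonds stand at 37% of their change in bond order. The computed structure also carries a synchronicity of 0.91 at the transition state. As to where the saddle point lies on the path, the blind forecast that the transition state would be central does not hold: the transition state is early.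

Charges, for later reference, each atom at both places. C7 carries -0.39 e on C7 at the reactant end of the path and -0.31 e on C7 at the transition state. For C1 the pair is -0.07 e on C1 at the reactant end of the path and -0.07 e on C1 at the transition state.

Finally the energies. Convention: barriers are counted from the minimum at the reactant end of the path; unless something else is named they are given in electronic energy, in the gas phase, at ωB97M-V/def2-TZVP//B3LYP-D3(BJ)/def2-SVP. The medium is a quick check: going from the gas phase to the SMD (solvation model based on density) continuum model of acetonitrile at B3LYP-D3(BJ)/def2-SVP, in electronic energy, moves the barrier, counted from the reactant at its lowest located minimum, by 0.2 kcal/mol, which counts as about the same. For toluene, going from the gas phase to the SMD (solvation model based on density) continuum model of toluene at B3LYP-D3(BJ)/def2-SVP, in electronic energy, moves the barrier, counted from the reactant at its lowest located minimum, by 0.1 kcal/mol, which counts as about the same. Between the two ends the calculation finds a reaction energy in electronic energy between the minima at the two ends of the path at ωB97M-V/def2-TZVP//B3LYP-D3(BJ)/def2-SVP in the gas phase that comes to -25.2 kcal/mol. Other functionals on the same geometry are worth keeping: one gives a barrier of 27.2 kcal/mol in electronic energy above the minimum at the reactant end of the path at B3LYP-D3(BJ)/def2-TZVP//B3LYP-D3(BJ)/def2-SVP in the gas phase. Another gives a barrier of 31.7 kcal/mol in electronic energy above the minimum at the reactant end of the path at M06-2X/6-311+G(d,p)//B3LYP-D3(BJ)/def2-SVP in the gas phase. The reference number for these notes is a barrier of 31.4 kcal/mol in electronic energy above the minimum at the reactant end of the path at ωB97M-V/def2-TZVP//B3LYP-D3(BJ)/def2-SVP in the gas phase. The blind forecast of 28.0 kcal/mol for the barrier in electronic energy above the minimum at the reactant end of the path at ωB97M-V/def2-TZVP//B3LYP-D3(BJ)/def2-SVP in the gas phase lies 3.4 kcal/mol under the calculated value.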